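`Clc1ccc([CH:9]=[N+:4]=[N-:3])cc1.C[C:1]#[C:8]Br`

Two bonds have to be made, C9-C8 and N3-C1, and none has to be broken outright: `Clc1ccc([CH:9]=[N+:4]=[N-:3])cc1.C[C:1]#[C:8]Br>>C[C:1]1=[C:8](Br)[C@@H:9](c2ccc(Cl)cc2)[N:4]=[N:3]1`. As drawn, from left to right, this step is a 1,3-dipolar cycloaddition of a diazo compound to an alkyne. On the left stands the diazo compound `[N-:3]=[N+:4]=[CH:9]c1ccc(Cl)cc1`. Its C9 carries one hydrogen and a benzene ring with a chlorine para to C9, and from C9 the chain runs to N4, with the formal plus charge, and on to the end atom N3, with the formal minus charge. Its partner is the alkyne `C[C:1]#[C:8]Br`, in which C1 carries a methyl group, C8 carries a bromine, and a triple bond joins the two. On the right stands a single neutral molecule, `C[C:1]1=[C:8](Br)[C@@H:9](c2ccc(Cl)cc2)[N:4]=[N:3]1`, with a five-membered ring made of C1, C8, C9, N4 and N3. The bromine-bearing C8 is joined to the diazo carbon C9, and the methyl-bearing C1 is joined to the end nitrogen N3. C9-N4 drops to a single bond, and C8-C1 drops to a double bond. C9 is now a saturated ring carbon, drawn as a stereocentre with one defined configuration.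

By reaction energy is meant the difference between the separate, relaxed molecules of the two sides; the geometries come from B3LYP-D3(BJ)/def2-SVP and stay the same at both levels; all energies are electronic energies in the gas phase. At M06-2X/def2-TZVP this step's reaction energy is -51.2 kcal/mol; at ωB97M-V/def2-TZVP it is -58.0 kcal/mol: the reaction energy shifts by -6.8 kcal/mol. Over 479 counted steps of this class, the shift has its median at -5.3 kcal/mol; -6.2 kcal/mol to -4.4 kcal/mol holds eight of ten; this step is among those counted and lies under that span. On a further step of the class, take 5.3 kcal/mol off the value at M06-2X/def2-TZVP, and the result estimates its reaction energy at ωB97M-V/def2-TZVP, with a margin of 0.9 kcal/mol, that span's farthest reach from its median; that margin is on the change of level alone. Worked on this step, -51.2 kcal/mol less 5.3 kcal/mol makes -56.5 kcal/mol; at ωB97M-V/def2-TZVP the calculation gives -58.0 kcal/mol, 1.5 kcal/mol away, outside the margin.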